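The question: how high is the barrier of the step `CO[C:4]1=[CH:3][C@H:2](OC(F)(F)F)[C:6]1=O>>CO[C:4](/[CH:3]=[CH:2]/OC(F)(F)F)=[C:6]=O`, how long is C6-C2 at its transition state, and where on the path does that transition state lie?

The forecaster could see the two structures and the bonds that change, and it could see no energy, no length and no charge of the calculation. On the left stands a four-membered ring of C2, C3, C4 and C6. C6 bears the carbonyl oxygen, C4 bears the methoxy group, and C2 bears the trifluoromethoxy group and one hydrogen, while C3 and C4 share the ring double bond. On the right the ring is gone: C6-C2 breaks, C6-C4 rises to a double bond, C3-C2 rises to a double bond, and C4-C3 drops to a single bond. As drawn, from left to right, this step is an electrocyclic ring opening of a cyclobutenone to a vinylketene.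

The forecaster expected the trifluoromethoxy group on C2 to matter most. It reasoned that an oxygen rotating outward would donate a lone pair into the cleaving bond and would lower the barrier. The forecaster argued that the three fluorines would pull electron density from that oxygen. It concluded that the oxygen should be a weak donor and that the stabilisation should be muted. The forecaster thought the hydrogen on C2 would be neutral here. It inferred that the barrier should sit below that of an unsubstituted cyclobutenone. For the geometry, the forecaster expected a stretched C6-C2 with the ring still recognisably closed and the new alkene only partly formed. It judged that the transition state would be central and that the weak donor would not shift it strongly.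

Now to the calculation. What follows is electronic energy at PBE0-D3(BJ)/def2-TZVP on geometries from B3LYP-D3(BJ)/def2-SVP in the gas phase wherever nothing else is named, with each barrier counted from the reactant at its lowest located minimum. For the step as a whole, the calculation gives a 13.0 kcal/mol reaction energy in electronic energy between the separate, relaxed molecules of the two sides at PBE0-D3(BJ)/def2-TZVP//B3LYP-D3(BJ)/def2-SVP in the gas phase. The path has a single stage.

Then the barrier, starting with the medium. Going from the gas phase to a conductor-like polarizable continuum model of acetonitrile at B3LYP-D3(BJ)/def2-SVP, in electronic energy, raises the barrier, counted from the reactant at its lowest located minimum, by 1.2 kcal/mol. Alongside it, going from the gas phase to the SMD (solvation model based on density) continuum model of acetonitrile at B3LYP-D3(BJ)/def2-SVP, in electronic energy, raises the barrier, counted from the reactant at its lowest located minimum, by 1.8 kcal/mol. In the other solvent, going from the gas phase to a conductor-like polarizable continuum model of toluene at B3LYP-D3(BJ)/def2-SVP, in electronic energy, moves the barrier, counted from the reactant at its lowest located minimum, by 0.7 kcal/mol, which counts as about the same. And with its second model, going from the gas phase to the SMD (solvation model based on density) continuum model of toluene at B3LYP-D3(BJ)/def2-SVP, in electronic energy, raises the barrier, counted from the reactant at its lowest located minimum, by 1.2 kcal/mol. The choice of functional and basis set is the last thing to try on the barrier. Keeping the structures of the saddle point and of the minima on both sides as B3LYP-D3(BJ)/def2-SVP gave them, the barrier in electronic energy above the reactant at its lowest located minimum in the gas phase is 27.1 kcal/mol at B3LYP-D3(BJ)/def2-SVP, 27.2 kcal/mol at B3LYP-D3(BJ)/6-31G(d), 25.4 kcal/mol at B3LYP-D3(BJ)/def2-TZVP, 31.8 kcal/mol at ωB97X-D/6-311+G(d,p) and 28.9 kcal/mol at PBE0-D3(BJ)/def2-TZVP. The blind forecast of 28.0 kcal/mol for the barrier in electronic energy above the reactant at its lowest located minimum at PBE0-D3(BJ)/def2-TZVP//B3LYP-D3(BJ)/def2-SVP in the gas phase was 0.9 kcal/mol too low, which counts as a hit.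

The breaking bond comes next. The optimised structures have C6-C2 at 1.57 Å at the reactant end of the path and C6-C2 at 2.21 Å at the transition state. The forecast of 2.15 Å for C6-C2 was 0.06 Å too short, which counts as a hit.

For the electronic picture of the step, the charges are IAO charges and the bond orders are of Wiberg's kind, in the IAO basis, at B3LYP-D3(BJ)/def2-SVP. At one end of the breaking bond the calculation has C6 with a charge of 0.33 e at the reactant end of the path and C6 with a charge of 0.31 e at the transition state. At the other end stand C2 with a charge of 0.03 e at the reactant end of the path and C2 with a charge of -0.02 e at the transition state. The four bonds on the list remain. The transition state has C6-C2 with a bond order of 0.35 and C6-C4 with a bond order of 1.29. With them come C3-C2 with a bond order of 1.38 and C4-C3 with a bond order of 1.34. C6-C2 stands at 65% of its change in bond order. The blind forecast that the transition state would be central does not hold: this is a late transition state.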